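`C[C:4](=[O:9])/[CH:7]=[CH:6]/Cl.C[CH:5]=[CH2:1]`

Let us begin with what sits on the reacting atoms. On the enone, C6 carries a chlorine and is double-bonded to C7, while C4 carries a methyl group and the carbonyl oxygen O9. On propene, C5 carries a methyl group and C1 is a bare methylene end. We write the step out in full: `C[C:4](=[O:9])/[CH:7]=[CH:6]/Cl.C[CH:5]=[CH2:1]>>C[C:4]1=[CH:7][C@@H:6](Cl)[C@H:5](C)[CH2:1][O:9]1`. As drawn, from left to right, this step is a hetero-Diels-Alder reaction of a heterodiene with an alkene.

Two bonds form, C6-C5 and O9-C1. C7-C4 rises to a double bond. C6-C7, C4-O9 and C5-C1 each drop to a single bond. The product is a six-membered ring that contains O9.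

What should this cost? The forecaster reasoned that the chlorine on C6 draws density out of the oxygen-containing diene. It reasoned that propene is a mild donor, so the barrier should avoid any sharp drop. The forecaster expected C1 to be the more nucleophilic end and to match C6 best, so joining C6 to C5 should carry a price. Bringing the enone into a planar cisoid arrangement should carry one as well. For the energy of the whole step, the forecaster reasoned that pi bonds are traded for new single bonds. It expected a smaller gain than in an all-carbon ring closure because one of the lost pi bonds belongs to a strong carbonyl group. It still expected a clearly downhill step.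

Now we turn to the board. Throughout, what follows is electronic energy at ωB97M-V/def2-TZVP on geometries from B3LYP-D3(BJ)/def2-SVP in the gas phase, with each barrier counted from the separated molecules, wherever nothing else is named. This step's numbers are for its exo transition state.

The climb to the saddle point comes out as a barrier of 28.4 kcal/mol in electronic energy above the separated molecules at ωB97M-V/def2-TZVP//B3LYP-D3(BJ)/def2-SVP in the gas phase. The blind forecast of 27.0 kcal/mol for the barrier in electronic energy above the separated molecules at ωB97M-V/def2-TZVP//B3LYP-D3(BJ)/def2-SVP in the gas phase lies 1.4 kcal/mol under the calculated value and counts as a hit.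

Next on the board comes a barrier of 30.5 kcal/mol in electronic energy with zero-point energy above the separated molecules at ωB97M-V/def2-TZVP//B3LYP-D3(BJ)/def2-SVP in the gas phase. We write a barrier of 29.4 kcal/mol in enthalpy above the separated molecules at ωB97M-V/def2-TZVP//B3LYP-D3(BJ)/def2-SVP in the gas phase beneath it. Comparing those two kinds of energy directly, going from electronic energy to enthalpy at B3LYP-D3(BJ)/def2-SVP in the gas phase moves the barrier, counted from the separated molecules, by 1.0 kcal/mol: the two values count as about the same.

The free energy of activation is the difference in Gibbs energy between the transition state and the reactants at a chosen temperature and standard state, the quantity that enters a rate constant.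

The first entry of that kind is a barrier of 43.6 kcal/mol in free energy (harmonic, 1 atm) above the separated molecules at ωB97M-V/def2-TZVP//B3LYP-D3(BJ)/def2-SVP in the gas phase. Going from electronic energy to free energy (harmonic, 1 atm) at B3LYP-D3(BJ)/def2-SVP in the gas phase raises the barrier, counted from the separated molecules, by 15.2 kcal/mol. Changing the treatment of the low modes brings us to a barrier of 43.8 kcal/mol in free energy (low modes after Grimme, 1 atm) above the separated molecules at ωB97M-V/def2-TZVP//B3LYP-D3(BJ)/def2-SVP in the gas phase. Changing the standard state gives a barrier of 41.7 kcal/mol in free energy (harmonic, 1 M) above the separated molecules at ωB97M-V/def2-TZVP//B3LYP-D3(BJ)/def2-SVP in the gas phase, and beside it stands a barrier of 41.9 kcal/mol in free energy (low modes after Grimme, 1 M) above the separated molecules at ωB97M-V/def2-TZVP//B3LYP-D3(BJ)/def2-SVP in the gas phase.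

Where does the step lead? The path ends with a -28.9 kcal/mol reaction energy in electronic energy between the minima at the two ends of the path at ωB97M-V/def2-TZVP//B3LYP-D3(BJ)/def2-SVP in the gas phase. We also note a -27.3 kcal/mol reaction energy in electronic energy between the minima at the two ends of the path at B3LYP-D3(BJ)/def2-SVP in the gas phase. The board then takes a -31.9 kcal/mol reaction energy in electronic energy between the separate, relaxed molecules of the two sides at ωB97M-V/def2-TZVP//B3LYP-D3(BJ)/def2-SVP in the gas phase. The blind forecast of -21.0 kcal/mol for the reaction energy in electronic energy between the separate, relaxed molecules of the two sides at ωB97M-V/def2-TZVP//B3LYP-D3(BJ)/def2-SVP in the gas phase lies 10.9 kcal/mol over the calculated value.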